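The forecaster saw the structures and the bonds that change, and it saw no number of the calculation. The step as drawn is `c1(cc(NC(=O)C(NC[C@@H]2[N:5](CCC2)CC)=O)ccc1Cl)F.[CH3:9][Br:7]>>CC[N@+:5]1([CH3:9])CCC[C@@H]1CNC(=O)C(=O)Nc1ccc(Cl)c(F)c1.[Br-:7]`. The step is an SN2 attack on an alkyl halide by a tertiary amine. The nitrogen N5 of the substrate sits in a ring and carries an ethyl group. C9 is the methyl carbon of the bromomethane. N5-C9 forms and C9-Br7 breaks. In the product N5 bears a formal positive charge, and bromide stands apart as an anion. As to terms, GFN2-xTB supplied both the charges and the Wiberg bond orders.

What should the transition state look like? The forecaster reasoned that two neutral molecules become a charge-separated pair here. The forecaster argued that the transition state must pay for this separation itself. It expected the carbon-bromine bond to be strongly stretched. It also expected the bond from N5 to C9 to be clearly formed, though longer than a finished ammonium bond.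

How high should the barrier be? The forecaster judged the electronic demand to be moderate for an open methyl carbon and a good leaving group. The forecaster reasoned that the amide hydrogens of the side chain could fold around the departing bromide. That contact should ease the growing negative charge and lower the barrier. It should also let the bromide leave somewhat further. Bringing the two molecules together should cost free energy, and folding the chain should cost a bit of entropy. The forecaster concluded that these costs would stand on top of the electronic barrier.

So what is the barrier? The geometries and energies were computed with a neural network potential named OrbMol v2. From here on, gas-phase free energy (Grimme's treatment of low modes, 1 atm and 298 K) is meant, counted from the isolated molecules, save where noted. The step has a barrier that comes to 36.3 kcal/mol. The blind forecast of 22.0 kcal/mol for the barrier lies 14.3 kcal/mol under the calculated value. A single initial conformer lies behind the barrier.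

What of the new bond? The optimised structures give N5-C9 at 1.50 Å at the product end. Beside it stand an N5-C9 bond order of 0.40 in the transition state and an N5-C9 distance of 1.93 Å at the saddle. The forecast of 2.07 Å for N5-C9 is 0.14 Å longer than the calculated value.

And the bond that breaks? The computation gives C9-Br7 of length 1.94 Å in the path's first minimum. Next to it come a C9-Br7 bond order of 0.54 at the transition state and a C9-Br7 distance of 2.49 Å at the transition state. The guess of 2.50 Å for C9-Br7 is 0.01 Å longer than the calculated value. The potential stands in for ωB97M-V/def2-TZVPD.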